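`C[CH:3]=[C:8]=O.CC(C)(C)OC[CH:4]=[O:2]`

Which bonds have to be made and broken among C3, C8, C4 and O2 in `C[CH:3]=[C:8]=O.CC(C)(C)OC[CH:4]=[O:2]>>CC(C)(C)OC[C@@H:4]1[C@H:3](C)[C:8](=O)[O:2]1`?

The step drawn here, read from left to right, is a [2+2] cycloaddition of a ketene with a carbonyl compound to a beta-lactone.

Two bonds form between the molecules: C3-C4 forms from the ketene carbon C3 and the aldehyde carbon C4, and C8-O2 forms from the central ketene carbon C8 and the aldehyde oxygen O2. No bond breaks outright in the drawing. C3-C8 drops to a single bond. C4-O2 drops to a single bond. The ketene `C[CH:3]=[C:8]=O` carries a methyl group and one hydrogen at C3, and its C8 bears an outer oxygen by a double bond. The aldehyde `CC(C)(C)OC[CH:4]=[O:2]` carries one hydrogen and a tert-butoxymethyl group at C4. The product `C[C@@H:3]1[C:8](=O)[O:2][C@@H:4]1COC(C)(C)C` is the beta-lactone, and its ring is four-membered, with one oxygen and three carbons. C8 is the carbonyl carbon of the lactone and O2 its ring oxygen. The methyl group and the tert-butoxymethyl group stand on neighbouring ring carbons, C3 and C4. Both of these atoms are stereocentres in the product as drawn, and the drawing fixes one configuration at each.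

The class is one in which two molecules become one; the two reaction energies told here are taken between the separate, relaxed molecules of the two sides, as the product side's energy less the reactant side's; everything here is at B3LYP-D3(BJ)/def2-SVP in the gas phase, the geometries and harmonic frequencies too; 298.15 K, every species an ideal gas at 1 atm. This step's reaction energy is -35.8 kcal/mol in electronic energy and -17.9 kcal/mol in free energy: a correction of +17.9 kcal/mol. By itself the entropy term is +13.9 kcal/mol: of two molecules' translation and rotation only one molecule's is left in the product; the remaining +4.0 kcal/mol of the correction comes from zero-point energy and thermal enthalpy. Over all 22,021 computed steps in which two molecules become one, whatever their class, none larger than 28 non-hydrogen atoms, the correction has a median of +18.1 kcal/mol, and four in five lie between +16.1 kcal/mol and +19.7 kcal/mol; where no class is known, add 18.1 kcal/mol to the electronic reaction energy and keep a margin of 2.0 kcal/mol. That count is mostly of cycloadditions, though, and a whole class of any kind can lie outside its margin, often at about 15 kcal/mol. +18.2 kcal/mol is the median correction of 383 counted steps of this one class; four in five of them lie from +17.1 kcal/mol to +19.0 kcal/mol; this step's own correction lies inside that range. On a further step of the class the estimate of the reaction energy in free energy is its electronic reaction energy plus 18.2 kcal/mol, give or take 1.1 kcal/mol, as far as that range reaches from the median; what the margin covers is the correction's spread, not the error of a reaction energy. On this step, by the count of molecules alone, -35.8 kcal/mol plus 18.1 kcal/mol gives -17.7 kcal/mol, 0.2 kcal/mol from the computed -17.9 kcal/mol: inside the count's margin of 2.0 kcal/mol. The class's rule, worked likewise: -35.8 kcal/mol plus 18.2 kcal/mol gives -17.6 kcal/mol, 0.3 kcal/mol from the computed -17.9 kcal/mol, inside the class's margin of 1.1 kcal/mol; of the two the rule by the count of molecules lands nearer.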